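`CO[C:9](C[CH:7]([C:3]#N)[OH:1])=[O:4]`

Question: what does exchanging the hydroxy group on C9 for a methoxy group do to the barrier and to the transition state of this cyanide shift?

What stays the same is the whole set of reacting atoms. In both reactions a cyanohydrin carbon, C7, carries the cyano carbon C3 and the hydroxyl O1-H1, and one methylene group links C7 to the carbonyl carbon C9 with its oxygen O4. The methoxy member reads `CO[C:9](C[CH:7]([C:3]#N)[OH:1])=[O:4]>>CO[C:9](C[CH:7]=[O:1])([OH:4])[C:3]#N`, the hydroxy member `N#[C:3][CH:7](C[C:9](O)=[O:4])[OH:1]>>N#[C:3][C:9](O)(C[CH:7]=[O:1])[OH:4]`. In each, C9-C3 forms and O4-H1 forms, while C7-C3 breaks and O1-H1 breaks. C7-O1 rises to a double bond and C9-O4 drops to a single bond. The reacting atoms form a ring of six atoms at the transition state.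

The group that varies sits directly on C9, an atom that gains a bond. Three things are open. How high is each barrier? How far has each bond come at the saddle point? Where does the step end?

On the energies, unless something else is named, an energy here is an electronic energy at ωB97M-V/def2-TZVP on geometries from B3LYP-D3(BJ)/def2-SVP in the gas phase, and a barrier is counted from the minimum at the reactant end of the path. The calculation gives the effect on the barrier directly: from the hydroxy member to the methoxy member the barrier in electronic energy above the minimum at the reactant end of the path at ωB97M-V/def2-TZVP//B3LYP-D3(BJ)/def2-SVP in the gas phase goes down by 4.3 kcal/mol, from 60.6 kcal/mol to 56.3 kcal/mol.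

Now the transition states; charges are IAO charges and bond orders are Wiberg bond orders in the IAO basis, at B3LYP-D3(BJ)/def2-SVP. The bond at the varied carbon is C9-C3, and here the two members are about the same in the share of its change in bond order that C9-C3 has made, the charge on C7, the charge on O1, the charge on H1, the charge on O4 and the charge on C9, all at the transition state. How does this bond stand against the others within each member? For the methoxy compound, at the transition state of the methoxy member, C9-C3 is less advanced than C7-C3, and at the transition state of the methoxy member, C9-C3 is less advanced than O4-H1. For the hydroxy compound, at the transition state of the hydroxy member, C7-C3 is further along than C9-C3, and at the transition state of the hydroxy member, C9-C3 is less advanced than O4-H1.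

O4 is also attached to C9, and the bond to ask about next is O4-H1. The calculation finds that the share of its change in bond order that O4-H1 has made at the transition state of the hydroxy member, 75%, is smaller than that at the transition state of the methoxy member, 81%. For the bond that gives up the same hydrogen, the share of its change in bond order that O1-H1 has made at the transition state of the hydroxy member, 77%, is smaller than that at the transition state of the methoxy member, 84%. For the departing cyano carbon, the share of its change in bond order that C7-C3 has made at the transition state of the hydroxy member, 75%, is smaller than that at the transition state of the methoxy member, 81%. The calculation puts -0.30 e on C3 at the transition state of the methoxy member and -0.28 e on C3 at the transition state of the hydroxy member.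

As for the position along the path, the transition state is late in both members. As for the end of the step, the reaction energy in electronic energy between the minima at the two ends of the path at ωB97M-V/def2-TZVP//B3LYP-D3(BJ)/def2-SVP in the gas phase for the hydroxy member, 20.8 kcal/mol, and that for the methoxy member, 21.0 kcal/mol, are about the same.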